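The forecaster had before it only the drawn structures, the bonds that change, and the question of what the saddle point looks like. It had no energy, no optimised geometry and no bond order. The reactant is `C=C(C)NC(C)=O`, the product `[H]/N=C(\C)OC(=C)C`, and with labels on the reacting atoms the step is `C=[C:5](C)[NH:3][C:6](C)=[O:2]>>[H]/[N:3]=[C:6](\C)[O:2][C:5](=C)C`.

What must happen can be read off the drawing. C5 carries a methylene group and a methyl group, and in the reactant it is bonded to N3. N3-C5 breaks and C5-O2 forms. N3-C6 rises to a double bond and C6-O2 drops to a single bond. N3 keeps its hydrogen throughout. C6 links N3 and O2, so the reacting atoms N3, C6, O2 and C5 close a ring of four atoms at the transition state.

How high would the climb be? The forecaster reasoned that C5 would have to pass through a point where it is bound to both heteroatoms at once. It thought that the p orbital of C5 would be poorly aligned with either of them. The loss of amide conjugation was expected to add to the cost. The forecaster judged that the two methyl groups would give some stabilisation, but it thought that this would not change the result.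

Where would the saddle point lie? The forecaster assumed that the product would be less stable than the reactant. From this it inferred that the transition state should lie toward the product side, and it expected both changing bonds to be stretched beyond their equilibrium values there.

The geometry comes before anything else. In the optimised structures the bond to nitrogen starts with N3-C5 at 1.41 Å at the reactant end of the path, and the saddle point has N3-C5 at 1.91 Å at the transition state. For this distance, the forecast of 1.95 Å for N3-C5 came out 0.04 Å too long, which counts as a hit.

The other contact of C5 is the one to oxygen. The calculation finds C5-O2 at 1.83 Å, on the way to C5-O2 at 1.40 Å at the product end of the path. The blind forecast of 1.90 Å for C5-O2 at the transition state came out 0.07 Å too long, which counts as a hit.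

How far have the bonds come? One convention is needed here: by bond order is meant the Wiberg bond order in the IAO basis, by charge the IAO charge, at B3LYP-D3(BJ)/def2-SVP. The ring at the saddle point holds a C5-O2 bond order of 0.48 at the transition state and an N3-C5 bond order of 0.47. Counted as progress, C5-O2 has made 50% of its change in bond order, and N3-C5 has made 56% of its change in bond order. The framework that C5 moves across shows an N3-C6 bond order of 1.56 and a C6-O2 bond order of 1.33. The computed measure of how evenly the changes run is a synchronicity of 0.94 at the transition state. As the mean, on average the two forming and breaking bonds stand at 53% of their change in bond order at the transition state. On the place of the saddle point along the path, the blind forecast that the transition state would be late does not hold: this is a central transition state.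

Does anything lie between the two minima besides this saddle point? In the calculation, the path has a single stage.

The energies remain, and they need their convention: the level is M06-2X/def2-TZVP//B3LYP-D3(BJ)/def2-SVP in the gas phase and the energies are given in electronic energy, unless something else is named; a barrier is counted from the minimum at the reactant end of the path. The two ends of the path are separated by a 17.6 kcal/mol reaction energy in electronic energy between the minima at the two ends of the path at M06-2X/def2-TZVP//B3LYP-D3(BJ)/def2-SVP in the gas phase.

What does the passage through the four-membered ring cost? The geometry level itself yields a barrier in electronic energy above the minimum at the reactant end of the path at B3LYP-D3(BJ)/def2-SVP in the gas phase that comes to 66.7 kcal/mol. A second functional on the same geometries has a barrier in electronic energy above the minimum at the reactant end of the path at ωB97M-V/def2-TZVP//B3LYP-D3(BJ)/def2-SVP in the gas phase that comes to 64.0 kcal/mol. The third value is a barrier in electronic energy above the minimum at the reactant end of the path at M06-2X/def2-TZVP//B3LYP-D3(BJ)/def2-SVP in the gas phase that comes to 67.1 kcal/mol. Against that number, the blind forecast of 47.0 kcal/mol for the barrier in electronic energy above the minimum at the reactant end of the path at M06-2X/def2-TZVP//B3LYP-D3(BJ)/def2-SVP in the gas phase came out 20.1 kcal/mol too low.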